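`Clc1cccc(/[CH:1]=[S+:4]/[O-:8])c1.C[C:5]#[C:7]C(F)F`

Take five atoms and keep them in your mind as a ring: C1, S4 and O8 from one molecule, C5 and C7 from the other. Here is the reaction as drawn: `Clc1cccc(/[CH:1]=[S+:4]/[O-:8])c1.C[C:5]#[C:7]C(F)F>>C[C:5]1=[C:7](C(F)F)[O:8][S:4][C@@H:1]1c1cccc(Cl)c1`. The step drawn here, read from left to right, is a 1,3-dipolar cycloaddition of a sulfine (a thiocarbonyl oxide) to an alkyne.

Read the left side with me. In the sulfine, C1 carries one hydrogen and the chlorinated aryl ring, and it is double-bonded to S4. S4 carries the formal positive charge and is bonded to O8, which carries the formal negative charge. In the alkyne, C5 and C7 are joined by a triple bond; C5 carries the methyl group and C7 the difluoromethyl group.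

Now read the right side. Two bonds form: C1-C5 links the sulfine carbon to the methyl-bearing alkyne carbon, and O8-C7 links the oxygen to the carbon with the difluoromethyl group. Notice that C1 and O8 are the two ends of the three-atom chain C1, S4, O8, and C5 and C7 are the two ends of the triple bond, so making both new bonds closes the ring. C1-S4 drops to a single bond. C5-C7 is drawn as a double bond in the product, and S4 now stands in the ring between O8 and C1, with no formal charges left.

You have the whole map of the change now, so walk it with me from left to right. Two conventions come along on the walk. Unless something else is named, an energy here is an electronic energy at B3LYP-D3(BJ)/def2-SVP in the gas phase, and a barrier is counted from the complex of the two partners. By bond order is meant the Wiberg bond order in the IAO basis, by charge the IAO charge.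

Keep your eyes on C1-C5 and O8-C7, the two pairs of atoms you have just met. 1% into the stretch of the path in which the bonds change, the electronic energy at B3LYP-D3(BJ)/def2-SVP in the gas phase stands at 8.8 kcal/mol above the complex of the two partners; C1-C5 is 2.71 Å long (bond order 0.05), O8-C7 is 2.52 Å long (0.06).

Where does the transition state lie on this path? The transition state comes at 40% of the stretch of the path in which the bonds change. How high is the climb to it? The calculation finds a 17.7 kcal/mol barrier in electronic energy above the complex of the two partners at B3LYP-D3(BJ)/def2-SVP in the gas phase. The same saddle point carries a 24.4 kcal/mol barrier in electronic energy above the complex of the two partners at ωB97M-V/def2-TZVP//B3LYP-D3(BJ)/def2-SVP in the gas phase. How far have the two forming bonds come there? The two forming bonds have made 30% of their change in bond order at the transition state, on average: by that measure (under 40% early, over 60% late) it is early; where it lies on the way, in per cent of the stretch, is another measure. Along the path the bonds change in one stage.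

Look again at C1-C5 and O8-C7 beyond the saddle point. 77% into the stretch of the path in which the bonds change, the electronic energy at B3LYP-D3(BJ)/def2-SVP in the gas phase stands at 10.5 kcal/mol below the complex of the two partners; C1-C5 is 1.82 Å long (bond order 0.83), O8-C7 is 1.64 Å long (0.83). The point at 77% of that stretch is not the path's end: its energy stands 41.9 kcal/mol above the minimum at the product end of the path. For the whole step, the calculation gives a -52.4 kcal/mol reaction energy in electronic energy between the minima at the two ends of the path at B3LYP-D3(BJ)/def2-SVP in the gas phase. A basis as small as def2-SVP describes oxidised sulfur poorly. On the same geometries the more reliable ωB97M-V/def2-TZVP gives this step a reaction energy of -45.3 kcal/mol.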